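`C1CN(CCN1C)c1[n:3][c:9]([c:8]2[cH:2]cccc2n1)-[c:4]1[cH:7]n(c2ccc[cH:1][c:5]21)C`

The part that moves is the bond C4-C9, the link between a quinazoline and a methylindole in this molecule: `C1CN(CCN1C)c1[n:3][c:9]([c:8]2[cH:2]cccc2n1)-[c:4]1[cH:7]n(c2ccc[cH:1][c:5]21)C`. C9 belongs to the ring of the quinazoline that holds N3, C4 belongs to the five-membered ring of the indole, and a methylpiperazine hangs from the far side of the quinazoline. What happens along that bond? No bond forms or breaks: this is a turn around the bond that joins two aromatic rings, through the plane. Keep these hydrogens in view as you read on: H1 sits on the six-membered ring of the indole, H7 sits on C7, and H2 sits on the quinazoline, on the carbon beside C8. Next to the axis, C8 belongs to a fused ring, N3 is bare, C5 belongs to a fused ring and C7 bears a hydrogen. Both energies and geometries were produced by OrbMol v2 (a neural network potential). Which way round does the indole pass? At the saddle point C5 faces N3 and C7 faces C8. A second flat form, C5 beside C8, was left out.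

A forecaster saw only the drawing and the motion. The forecaster read C9 as an electron-poor carbon and C4 as an electron-rich one, a donor and acceptor pairing that gave the bond real conjugation and resisted a perpendicular geometry. N3, with a lone pair and no hydrogen, looked sterically small, while H2 pointed toward the indole. H1 against N3 seemed harmless, even mildly attractive, which left H7 against H2 as the only real contact, and the forecaster judged that H7, on a five-membered ring, splayed away from the bond and softened it, whereas the opposite passage, pressing H1 against H2, looked far more severe. The forecaster therefore pictured a moderately twisted minimum, one that kept much of the conjugation while relieving the contact between H7 and H2. The barrier was thought to be small, its strain from one softened contact partly repaid by better conjugation and by the contact at N3. The distant piperazine and the methyl on the indole nitrogen were given no meaningful part.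

What did the calculation find? At the saddle point the angle between the two ring planes comes to 3°; it is about 30° in the first minimum and about 40° in the second minimum. On the twist at the start the forecaster gave 36°, which is about 6° too wide. The potential was fitted to ωB97M-V/def2-TZVPD. Now follow the atoms through the passage, and you can read the geometry for yourself. At the transition state the dihedral angle C5-C4-C9-C8 comes to 176°. At the saddle point, where C5 meets N3, H1···N3 is down to 2.37 Å. Where C7 passes C8, the nearest approach is H7···H2 at 1.75 Å. Turn next to the hinge itself. C4-C9 is 1.47 Å at the saddle, against 1.46 Å in the first minimum and 1.47 Å in the second minimum. The angle C4-C9-N3 reads 114° in the transition structure, against 116° in the first minimum and 116° in the second minimum. How tall is the barrier? The measure is gas-phase electronic energy, from the starting form. The passage through the transition state costs a barrier of 3.7 kcal/mol. The barrier comes from one starting conformer. For the barrier the forecast came to 2.5 kcal/mol, 1.2 kcal/mol too low. The end minus the start is 0.2 kcal/mol, too little to call one the lower.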